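Notes to self, for later. Start at the reactant end of the path, before any bond has started to change, and write the whole step out: `c1ccc(O[C:4]([CH:6]=[C:2]=[O:9])=[O:3])cc1.FC[CH:5]=[O:8]>>FC[C@@H:5]1[O:3][C:4](Oc2ccccc2)=[CH:6][C:2](=[O:9])[O:8]1`. As drawn, from left to right, this step is a [4+2] cycloaddition of an alpha-oxoketene with a carbonyl compound to a 1,3-dioxin-4-one.

At this end there are two separate molecules. One is the ketene `[O:9]=[C:2]=[CH:6][C:4](=[O:3])Oc1ccccc1`. Read it along its chain: O9 is double-bonded to C2, C2 is double-bonded to C6, C6 carries one hydrogen and is singly bonded to C4, and C4 is double-bonded to O3. C4 also carries the phenoxy group. That group's oxygen has no label, and its bonds stay as drawn on both sides of the arrow. The other molecule is `[O:8]=[CH:5]CF`, fluoroacetaldehyde. Here C5 is double-bonded to O8 and carries one hydrogen and a fluoromethyl group. The fluorine therefore stands on the carbon next to C5, one atom away from the reacting carbon.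

Now the account of the bonds. The ketene supplies the four atoms O3, C4, C6 and C2, and the aldehyde supplies the two atoms C5 and O8. Two bonds form: O3-C5 and C2-O8. Nothing breaks outright in the drawing. Instead, the double bonds shift. O3-C4 drops to a single bond, C6-C2 drops to a single bond, and C5-O8 drops to a single bond. C4-C6 rises to a double bond. O9 is drawn double-bonded to C2 on both sides of the arrow.

The product is `[O:9]=[C:2]1[CH:6]=[C:4](Oc2ccccc2)[O:3][C@@H:5](CF)[O:8]1`. It has a six-membered ring. Going round that ring, the atoms are C5, O3, C4, C6, C2 and O8, and the ring closes from O8 back to C5. Both O3 and O8 are now ring oxygens, each bonded to C5 and each singly bonded to one further carbon. C5 has its hydrogen and its fluoromethyl group still in place, and the drawing gives it a defined configuration. C4 keeps the phenoxy group and C6 keeps its hydrogen, so the new ring double bond carries those two substituents. C2 is now a ring carbonyl carbon, with O9 outside the ring.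

A bond's progress is the share made of its change in Wiberg bond order from end to end of the path; the energies, electronic, in the gas phase, at B3LYP-D3(BJ)/def2-SVP, count from the complex of the two partners. This step's barrier is 8.0 kcal/mol and its reaction energy -13.8 kcal/mol. The saddle point in numbers: O3-C5 2.10 Å (bond order 0.21) and C2-O8 1.95 Å (bond order 0.30). There the two forming bonds have come 27% of their way on the mean; in its class, 91 steps computed alike, the median is 24% and eight of ten lie between 21% and 31%: this step lies inside that span. Up to a reaction energy of -23.1 kcal/mol, their median, these steps make up the more downhill half, with saddle points at a median of 23%; the other half at 27%: in this class the bonds have come less far at the saddle points of the more downhill steps; this step is of the less downhill half. The 116 classes computed alike, cut in three by their median reaction energies: in the most downhill third (-107.7 kcal/mol to -31.9 kcal/mol) the classes' saddle points lie at a median of 27%, in the middle third at 40%, in the third at the uphill end (-6.0 kcal/mol to +37.8 kcal/mol) at 51%; this step's class, at -23.1 kcal/mol, is of the middle third; for related steps textbooks know this direction, the more downhill the earlier the saddle point, as the Hammond postulate. Eight of ten or more of the steps of this step's class keep within 7 points of its median; allow for as much on a next step of the class; less far the more downhill that next step is.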